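Bonds to account for in `CC(C)[CH:8]=[C:1]=O.C[C:3]1=[CH:6]C1>>CC(C)[C@@H:8]1[C:1](=O)[C@@H:6]2C[C@:3]12C`: C8-C3 and C1-C6 form, C8-C1 and C6-C3 each drop to a single bond, and nothing breaks outright. The step drawn here, read from left to right, is a [2+2] cycloaddition of a ketene with an alkene to a cyclobutanone. The first molecule on the left is the ketene: C1 is its central carbon, with C8 at the end of the chain, and C8 carries an isopropyl group and one hydrogen. The second molecule is a three-membered carbon ring with one double bond in it and a methyl group on one end of that double bond. That methyl end is C3; the other end, C6, carries one hydrogen. The right side is a single molecule, a cyclobutanone with a three-membered ring fused onto it along a shared edge. The pairing as drawn puts the isopropyl-bearing carbon next to the methyl-bearing carbon, and the carbonyl carbon next to the ring carbon with the one hydrogen. C8, C6 and C3 are stereocentres in the product, each drawn with a defined configuration. The level is B3LYP-D3(BJ)/def2-SVP in the gas phase, for geometries and harmonic frequencies too; a reaction energy here is the product side's energy less the reactant side's, taken between the separate, relaxed molecules of the two sides; the class is one in which two molecules become one. A correction of +4.9 kcal/mol leads from this step's reaction energy of -53.5 kcal/mol in electronic energy to -48.6 kcal/mol with zero-point energy. Every vibration keeps some energy even at absolute zero, its zero-point energy; one molecule made from two has more vibrations than the two had together. Across all classes, over 22,029 computed steps in which two molecules become one (none larger than 28 non-hydrogen atoms), the correction has a median of +4.5 kcal/mol, and four in five lie between +3.4 kcal/mol and +5.6 kcal/mol; where no class is known, add 4.5 kcal/mol to the electronic reaction energy and keep a margin of 1.1 kcal/mol. That count is mostly of cycloadditions, though, and a whole class of any kind can lie outside its margin. Within the class, over 85 counted steps, the correction has its median at +4.1 kcal/mol; +3.5 kcal/mol to +5.0 kcal/mol holds four of five; the step told here stands inside that range. The finer rule puts the reaction energy with zero-point energy of a further step of the class at its electronic reaction energy plus 4.1 kcal/mol, margin 0.9 kcal/mol, that range's farthest reach from its median; the margins told here describe the correction's spread, not the reaction energy's accuracy. Worked on this step, the rule by the count of molecules gives -49.0 kcal/mol; computed: -48.6 kcal/mol; 0.4 kcal/mol apart, inside the count's margin of 1.1 kcal/mol. By the class's median, -53.5 kcal/mol plus 4.1 kcal/mol, the estimate for this step is -49.4 kcal/mol: a gap of 0.8 kcal/mol to the computed -48.6 kcal/mol, inside the class's margin of 0.9 kcal/mol; on this step the rule by the count of molecules is the closer of the two.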